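Two aryl groups sit on the reacting ring, one on a carbon and one on a nitrogen, as the reaction as drawn shows: `Fc1cc(F)cc(-[n:4]2[n:5][n:3][c:1](-c3ccccc3)[n:7]2)c1>>Fc1cc(F)cc([N-:4][N+:7]#[C:1]c2ccccc2)c1.[N:5]#[N:3]`. As drawn, from left to right, this step is a loss of dinitrogen from a 2,5-disubstituted tetrazole to a nitrile imine.

What does the ring hold? It has five members: four nitrogen atoms, N4, N5, N3 and N7, and one carbon, C1. C1 bears an unsubstituted phenyl group. N4 bears a phenyl ring with two fluorine atoms, each meta to the carbon joined to N4. The other three nitrogen atoms carry no substituent. C1 and N4 are not neighbours: N7 stands between them on one side of the ring, and the pair N5 and N3 on the other.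

Which bonds break? Two do, C1-N3 and N4-N5, both of them ring bonds. These are the two bonds that tie the pair N5 and N3 to the rest of the ring, and that pair leaves as one molecule, `N#N`.

What becomes of the ring bond inside that pair? N5-N3 is the triple bond of dinitrogen on the product side.

And what remains of the ring? Three atoms remain, as the open chain of `Fc1cc(F)cc([N-:4][N+:7]#[C:1]c2ccccc2)c1`. New in it is the triple bond C1-N7. C1 keeps its phenyl group and now has N7 as its only ring neighbour. N7 bears a formal positive charge, and N4, still carrying the fluorinated ring, bears a formal negative charge.

Electronic energies in the gas phase, barriers from the reactant at its lowest located minimum; both levels on geometries from B3LYP-D3(BJ)/def2-SVP. This step's barrier reads 43.5 kcal/mol at M06-2X/def2-TZVP and 45.3 kcal/mol at ωB97M-V/def2-TZVP, a move by +1.8 kcal/mol. That move has a median of +1.2 kcal/mol in its class (125 steps computed alike) and runs from +0.7 kcal/mol to +1.9 kcal/mol in eight of ten: this step lies inside that span. Add the class's median to a barrier at M06-2X/def2-TZVP: in eight of ten or more of these steps the sum lay within 0.7 kcal/mol of the barrier at ωB97M-V/def2-TZVP; on a next step of the class allow for as much. On this step itself 43.5 kcal/mol with the median added gives 44.7 kcal/mol, 0.6 kcal/mol from the 45.3 kcal/mol at ωB97M-V/def2-TZVP: within that allowance.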